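`FC(F)(F)[C:3]([CH+][CH:5]=[CH2:8])=[CH2:4]`

A: C8-C4 has to form, and that is the one new bond in `FC(F)(F)[C:3]([CH+][CH:5]=[CH2:8])=[CH2:4]>>FC(F)(F)[C:3]1=C[CH+:5][CH2:8][CH2:4]1`. C8-C5 drops to a single bond, C3-C4 drops to a single bond, and the bond from C3 to the unlabelled CH carbon rises to a double bond. No bond breaks.

B: Where do those atoms sit in the reactant, `C=C[CH+]C(=C)C(F)(F)F`?

A: It is an open chain. C3 carries the trifluoromethyl group and is double-bonded to the methylene carbon C4. C3 is also bonded to the unlabelled cationic carbon, and that carbon is bonded to C5. C5 is double-bonded to the methylene carbon C8. C4 and C8 are the two chain ends, and they join, so a ring closes. The product `FC(F)(F)[C:3]1=C[CH+:5][CH2:8][CH2:4]1` is drawn as a five-membered ring. Its formal charge stands on C5.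

B: Two things are open, then. How high is the saddle point between those two structures, and does that height stay put when the way of computing it changes?

A: Let us fix a convention for a start. What follows is electronic energy at ωB97M-V/def2-TZVP on geometries from B3LYP-D3(BJ)/def2-SVP in the gas phase wherever nothing else is named, with each barrier counted from the reactant at its lowest located minimum. For the ring closure, the calculation gives a barrier of 11.2 kcal/mol in electronic energy above the reactant at its lowest located minimum at ωB97M-V/def2-TZVP//B3LYP-D3(BJ)/def2-SVP in the gas phase.

B: That is one number for one saddle point. Keep the optimised structures and swap the level of theory: what becomes of it?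

A: With the saddle point and the minima on both sides kept as optimised at B3LYP-D3(BJ)/def2-SVP, the barrier in electronic energy above the reactant at its lowest located minimum in the gas phase comes to 13.3 kcal/mol at B3LYP-D3(BJ)/def2-SVP, 13.1 kcal/mol at M06-2X/6-311+G(d,p), 10.4 kcal/mol at PBE0-D3(BJ)/def2-TZVP, 12.0 kcal/mol at ωB97X-D/def2-TZVP and 11.2 kcal/mol at ωB97M-V/def2-TZVP.

B: And relative to the level that supplied the geometries, what does each shift come to?

A: Take them one at a time. Set against B3LYP-D3(BJ)/def2-SVP, M06-2X/6-311+G(d,p)//B3LYP-D3(BJ)/def2-SVP moves the barrier, counted from the reactant at its lowest located minimum, by 0.1 kcal/mol, which counts as about the same, both in electronic energy in the gas phase. Next, set against B3LYP-D3(BJ)/def2-SVP, PBE0-D3(BJ)/def2-TZVP//B3LYP-D3(BJ)/def2-SVP lowers the barrier, counted from the reactant at its lowest located minimum, by 2.8 kcal/mol, both in electronic energy in the gas phase. Then, set against B3LYP-D3(BJ)/def2-SVP, ωB97X-D/def2-TZVP//B3LYP-D3(BJ)/def2-SVP lowers the barrier, counted from the reactant at its lowest located minimum, by 1.2 kcal/mol, both in electronic energy in the gas phase.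

B: All of that is for the isolated cation. What happens once a continuum surrounds it, staying with the level of the geometries?

A: There are two continuum models and two solvents to go through. In the calculation, going from the gas phase to a conductor-like polarizable continuum model of toluene at B3LYP-D3(BJ)/def2-SVP, in electronic energy, lowers the barrier, counted from the reactant at its lowest located minimum, by 1.3 kcal/mol. With the second model, going from the gas phase to the SMD (solvation model based on density) continuum model of toluene at B3LYP-D3(BJ)/def2-SVP, in electronic energy, lowers the barrier, counted from the reactant at its lowest located minimum, by 1.9 kcal/mol.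

B: And the other solvent?

A: Going from the gas phase to a conductor-like polarizable continuum model of acetonitrile at B3LYP-D3(BJ)/def2-SVP, in electronic energy, lowers the barrier, counted from the reactant at its lowest located minimum, by 2.1 kcal/mol. With the second model again, going from the gas phase to the SMD (solvation model based on density) continuum model of acetonitrile at B3LYP-D3(BJ)/def2-SVP, in electronic energy, lowers the barrier, counted from the reactant at its lowest located minimum, by 3.0 kcal/mol.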